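`FC(F)(F)[CH2:4][C:2][Cl:7]`

H4-C2 forms and H4-C4 breaks. The reaction as drawn is `FC(F)(F)[CH2:4][C:2][Cl:7]>>FC(F)(F)/[CH:4]=[CH:2]\[Cl:7]`. As drawn, from left to right, this step is a 1,2-shift of hydrogen in a singlet carbene.

Start with the left-hand side, `FC(F)(F)[CH2:4][C:2][Cl:7]`. This is the carbene. C2 has two bonds as drawn, one to C4 and one to Cl7, and it carries no hydrogen. C4 is a saturated carbon with four neighbours: C2, H4, a second hydrogen that has no label, and the carbon of the trifluoromethyl group. The chlorine therefore sits directly on the carbene carbon. The trifluoromethyl group sits next to that carbon, on C4, the atom that gives up the hydrogen. Its three fluorines are on a carbon that carries no label.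

Now the right-hand side, `FC(F)(F)/[CH:4]=[CH:2]\[Cl:7]`. This is an alkene with a chlorine at one end and a trifluoromethyl group at the other. C2 carries Cl7 and the former H4, and C4 carries the unnamed hydrogen and the trifluoromethyl group. Each alkene carbon thus holds one hydrogen and one other substituent. Both sides contain the same atoms: three carbons, three fluorines, one chlorine and two hydrogens. One molecule goes in and one comes out, with no partner.

Reading across the arrow, H4 travels from C4 to its neighbour C2. The H4-C2 bond forms and the H4-C4 bond breaks, so one bond forms and one breaks in the same step. C4-C2 rises to a double bond. C2-Cl7 is drawn as a single bond on both sides, and the trifluoromethyl group stays on C4 as drawn. The carbon chain keeps its connections throughout, and the whole change is one hydrogen moving between two neighbouring carbons.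

For a chemist looking at such a move, the question is where the top of the pass lies between the carbene and the alkene. How far have H4-C2 and H4-C4 come at the saddle point? The calculation followed the path from the saddle point down to both ends, to the carbene on one side and the alkene on the other.

Counted from the minimum at the reactant end of the path, the energies are electronic, at B3LYP-D3(BJ)/def2-SVP in the gas phase; how far a bond has come is measured by the share made of its change in Wiberg bond order from end to end of the path. This step's barrier is 15.6 kcal/mol and its reaction energy -59.4 kcal/mol. The saddle point in numbers: H4-C2 1.34 Å (bond order 0.42) and H4-C4 1.30 Å (bond order 0.47). The 74 steps of its class, computed alike, have a median of 48% for how far the two forming and breaking bonds have come at the saddle point, and eight of ten lie between 38% and 52%; here it is 45% on the mean: this step lies inside that span. Up to a reaction energy of -53.6 kcal/mol, their median, these steps make up the more downhill half, with saddle points at a median of 44%; the other half at 51%: in this class the bonds have come less far at the saddle points of the more downhill steps; this step is of the more downhill half. Beside two other classes computed alike, from the most downhill on, each with its median reaction energy and the median of how far the bonds have come at its saddle points: this step's class, 74 steps: -53.6 kcal/mol, 48%; a 1,3-dipolar cycloaddition of an azide to an alkene, 468 steps: -20.4 kcal/mol, 35%; a [1,7]-sigmatropic hydrogen shift, 167 steps: -1.8 kcal/mol, 49%. On a next step of this step's class allow for 10 points to either side of the class's median: eight of ten or more of its steps lie within that; less far the more downhill that next step is.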